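Notes for later me: one chlorinated ring diene, four imines, one varied group.

The propyl member as drawn: `Cl[C:3]1=[CH:9]C[CH:1]=[CH:2]1.CCC/[CH:5]=[N:4]/C>>CCC[C@@H:5]1[C@H:9]2C[C@H:1]([CH:2]=[C:3]2Cl)[N:4]1C`. On the diene side, `Cl[C:3]1=[CH:9]C[CH:1]=[CH:2]1` is a five-membered ring with one methylene. C9 and C1 are the two ends of the diene, the methylene links them, and C2 and C3 are the inner pair. C3 carries the chlorine and is bonded directly to C9. C1 has C2 beside it, a ring carbon with one hydrogen. The other partner, `CCC/[CH:5]=[N:4]/C`, has the carbon-nitrogen double bond C5-N4. N4 bears a methyl group. C5 bears one hydrogen and the varied group, here propyl. That group sits directly on a reacting atom, while the chlorine sits on the diene, on the neighbour of C9. The labels carry over unchanged, with C5 always the carbon that bears the varied group and N4 always the nitrogen with the methyl.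

Shared by all four members: two bonds form, C9-C5 and C1-N4. The reacting atoms C9, C3, C2, C1, N4 and C5 make a ring of six atoms at the transition state. Reading the product `CCC[C@@H:5]1[C@H:9]2C[C@H:1]([CH:2]=[C:3]2Cl)[N:4]1C` as drawn, C5-N4 drops to a single bond, C9-C3 and C2-C1 each drop to a single bond, and C3-C2 rises to a double bond. The chlorine stays on C3, now an alkene carbon, and the methylene stays as a one-carbon bridge between C9 and C1.

What differs is the group on C5. Besides propyl there are `C/[N:4]=[CH:5]/c1ccoc1`, `C/[N:4]=[CH:5]/C1CC1` and `CC/[CH:5]=[N:4]/C`, the 3-furyl, cyclopropyl and ethyl partners. As drawn they sort into two pairs. Propyl and ethyl are open saturated chains, C5 is bonded to a methylene in both, and they differ by one methylene in the chain. Cyclopropyl and 3-furyl are rings, and C5 is bonded to a ring carbon in both. Cyclopropyl is a saturated three-membered ring. The 3-furyl group is a five-membered ring with one oxygen and two carbon-carbon double bonds, joined to C5 through a ring carbon that is not next to the oxygen. In that member the drawing has an unbroken run of double bond, single bond, double bond through C5.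

The forecaster reasoned from the structures alone that a group conjugated with the carbon-nitrogen double bond would bring the barrier down. It thought that the 3-furyl group would do this best and that its flat ring would stack against the diene. It expected cyclopropyl to come next, with bent bonds that would conjugate with C5 less well than the 3-furyl ring. The forecaster judged that ethyl and propyl would add nothing beyond weak induction and would give the two highest barriers. It reasoned that the extra methylene of propyl would nestle against the diene and the chlorine, and that propyl would sit just below ethyl. The expected sequence would rise from the 3-furyl member through the cyclopropyl member and the propyl member to the ethyl member.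

Things to carry through the numbers: how high each climb is, what the reaction energy does, how far the two new bonds have come at the saddle point, how evenly they share that, and where the charge sits.

Convention for every energy below: unless the sentence names something else, read every energy as electronic energy at ωB97M-V/def2-TZVP on geometries from B3LYP-D3(BJ)/def2-SVP in the gas phase and every barrier as measured from the separated molecules.

Now the barriers. The blind forecast that the barriers would rise in the order the 3-furyl member, the cyclopropyl member, the propyl member and the ethyl member stays open: the calculation does not settle it: in rising order of the barrier in electronic energy above the separated molecules at ωB97M-V/def2-TZVP//B3LYP-D3(BJ)/def2-SVP in the gas phase: the propyl member, 26.1 kcal/mol, and the ethyl member, 26.6 kcal/mol, and the 3-furyl member, 27.0 kcal/mol, and the cyclopropyl member, 27.1 kcal/mol, about the same. The spread in that set is a range of 1.0 kcal/mol between the lowest and the highest value of the barrier in electronic energy above the separated molecules at ωB97M-V/def2-TZVP//B3LYP-D3(BJ)/def2-SVP in the gas phase in the series.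

Another set of barriers belongs in these notes. For the ring with the oxygen, write down a barrier for the 3-furyl member of 18.9 kcal/mol in electronic energy above the separated molecules at B3LYP-D3(BJ)/def2-SVP in the gas phase. Beside it goes a barrier for the cyclopropyl member of 21.9 kcal/mol in electronic energy above the separated molecules at B3LYP-D3(BJ)/def2-SVP in the gas phase. The ethyl chain comes with a barrier for the ethyl member of 21.7 kcal/mol in electronic energy above the separated molecules at B3LYP-D3(BJ)/def2-SVP in the gas phase. Then there is a barrier for the propyl member of 21.5 kcal/mol in electronic energy above the separated molecules at B3LYP-D3(BJ)/def2-SVP in the gas phase. The spread here is a range of 3.0 kcal/mol between the lowest and the highest value of the barrier in electronic energy above the separated molecules at B3LYP-D3(BJ)/def2-SVP in the gas phase in the series.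

What goes beside the barriers? Reaction energy is the obvious place to start. The propyl product comes with a reaction energy of -17.3 kcal/mol in electronic energy between the separate, relaxed molecules of the two sides at ωB97M-V/def2-TZVP//B3LYP-D3(BJ)/def2-SVP in the gas phase for the propyl member. Ethyl has a reaction energy of -16.8 kcal/mol in electronic energy between the separate, relaxed molecules of the two sides at ωB97M-V/def2-TZVP//B3LYP-D3(BJ)/def2-SVP in the gas phase for the ethyl member. The cyclopropyl product stands at a reaction energy of -16.2 kcal/mol in electronic energy between the separate, relaxed molecules of the two sides at ωB97M-V/def2-TZVP//B3LYP-D3(BJ)/def2-SVP in the gas phase for the cyclopropyl member. For the 3-furyl ring the figure is a reaction energy of -15.4 kcal/mol in electronic energy between the separate, relaxed molecules of the two sides at ωB97M-V/def2-TZVP//B3LYP-D3(BJ)/def2-SVP in the gas phase for the 3-furyl member.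

Next, the saddle point itself. For everything on bonds and charges, bond orders are Wiberg bond orders in the IAO basis and charges are IAO charges, at B3LYP-D3(BJ)/def2-SVP.

How far along is the path at that point? The transition state is central in all four members. On average the two forming bonds stand at 45% of their change in bond order at the transition state of the propyl member, and on average the two forming bonds stand at 45% of their change in bond order at the transition state of the 3-furyl member.

How evenly do the two new bonds share that progress? In rising order of the synchronicity at the transition state: the 3-furyl member, 0.50; the ethyl member, 0.94, and the propyl member, 0.94, and the cyclopropyl member, 0.98, about the same. Two members get a line of their own. C9-C5 and C1-N4 are about equally far along at the transition state of the cyclopropyl member. At the transition state of the 3-furyl member, C1-N4 is further along than C9-C5.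

Last quantity: charge, one reacting atom at a time, beginning with the two atoms of the imine. At the nitrogen, in rising order of the charge on N4 at the transition state: the ethyl member, -0.31 e, and the propyl member, -0.31 e, and the cyclopropyl member, -0.30 e, about the same; the 3-furyl member, -0.22 e. Its partner in the double bond is the carbon that bears the varied group, and there, in rising order of the charge on C5 at the transition state: the 3-furyl member, -0.03 e; the cyclopropyl member, 0.01 e, and the ethyl member, 0.02 e, and the propyl member, 0.02 e, about the same. C9 and C1 are the diene ends that receive the new bonds. C9 is the one next to the chlorine-bearing carbon, and in rising order of the charge on C9 at the transition state: the 3-furyl member, -0.22 e; the cyclopropyl member, -0.16 e, and the ethyl member, -0.16 e, and the propyl member, -0.16 e, about the same. At the other diene end, in rising order of the charge on C1 at the transition state: the cyclopropyl member, -0.05 e, and the ethyl member, -0.05 e, and the propyl member, -0.05 e, about the same; the 3-furyl member, -0.02 e.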